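`[CH2:1]1Cc2c([CH2:6][N:4]1[C:3]([CH2:2]N1CCCCC1)=[O:5])[nH]c(-c1cc3c(ccc(c3)OC)[nH]c1=O)n2`

The carbonyl carbon C3 carries the oxygen O5 and the methylene C2, whose other bond goes to the nitrogen of a piperidine ring. Its third bond goes to the ring nitrogen N4, which also holds the methylenes C1 and C6. C6 joins the imidazole carbon beside the ring nitrogen that bears hydrogen, and C1 leads through a further methylene to the other fused imidazole carbon. The remaining imidazole carbon carries a quinolinone ring system with a methoxy group. The full structure is this: `[CH2:1]1Cc2c([CH2:6][N:4]1[C:3]([CH2:2]N1CCCCC1)=[O:5])[nH]c(-c1cc3c(ccc(c3)OC)[nH]c1=O)n2`

No bond forms or breaks: this is a rotation about the bond from carbon to nitrogen of a tertiary amide. C6 and C1 trade places: C6 is on the side of O5 at the start, C1 at the end. The neural network potential OrbMol v2 produced the energies and coordinates.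

The forecaster began from the partial double bond between C3 and N4, reasoning that its loss was the main price of rotation: at the top the carbonyl plane stood roughly at right angles to the substituents of the nitrogen, the nitrogen puckered, and its lone pair stopped feeding the carbonyl. In the gas phase, with no polar surroundings to support the charge-separated starting form, a tertiary amide of this kind was judged to have a moderate barrier. Both flanks of the nitrogen were seen as methylenes of like size, tied back by the ring. The piperidine nitrogen on C2 was taken to add mild bulk and an electron-withdrawing pull, the pull favouring donation from N4 a little and the strain of the starting form offsetting it. The two rotamers seemed to differ only subtly, for C6 was attached to the imidazole carbon beside the hydrogen-bearing nitrogen while C1 led to an ordinary ethylene link. With O5 on the side of C6 a weak contact with that imidazole hydrogen seemed possible, and in the other rotamer the piperidine nitrogen could reach toward the same hydrogen; these effects were judged almost to cancel, leaving the end about level with the start and leaning slightly uphill. The axis was forecast to stretch at the saddle as the double-bond character went.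

C3-N4 goes from 1.36 Å at the start to 1.44 Å at the transition state and to 1.36 Å at the end. For the axis at the saddle point the guess, 1.44 Å, equals what was computed. The total of the bond angles around N4 goes from 360° at the start to about 335° at the saddle and to 359° at the end. The dihedral angle O5-C3-N4-C6 is about 5° at the start, 59° in the transition state and about -170° at the end. At the start the dihedral angle O5-C3-N4-C1 is about -175°, at the transition state -66°, at the end about 0°. At the transition state C6 and C1 straddle the carbonyl plane and lean toward O5. Only one of the two ways over the top was calculated. At the saddle point C3-O5 measures 1.20 Å; it is 1.22 Å at the start and 1.22 Å at the end. C3-C2 is 1.52 Å at the start, 1.51 Å at the saddle point and 1.52 Å at the end.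

Barriers start from the starting form, as gas-phase electronic energy. The computed path carries an 18.5 kcal/mol barrier. A single initial conformer stands behind the barrier. The guess for the barrier, 15.5 kcal/mol, turned out 3.0 kcal/mol too low. The end lies 1.3 kcal/mol above the start. The profile also gives 17.2 kcal/mol for the reverse step. For end minus start the forecast was 0.3 kcal/mol, 1.0 kcal/mol too low. The potential approximates ωB97M-V with def2-TZVPD.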